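I look at the drawing: `Cl[C:2]#[N+:3][N-:1]c1ccccc1.c1cc([C:7]#[CH:4])ccn1>>Cl[c:2]1[n:3][n:1](-c2ccccc2)[c:7](-c2ccncc2)[cH:4]1`. The forecaster thought of the driving force straight away. It reasoned that only pi bonds would give way and that a new five-membered ring would be the prize. The forecaster judged that this large driving force would push the transition state toward the reactant side. I note that and move on.

As drawn, from left to right, this step is a 1,3-dipolar cycloaddition of a nitrile imine to an alkyne.

Partner A is `Cl[C:2]#[N+:3][N-:1]c1ccccc1`, which bears N1, C2 and N3, and partner B is `[CH:4]#[C:7]c1ccncc1`, which bears C4 and C7.

I read the atoms off one by one. C2 carries the chlorine. N1 carries the phenyl ring. C7 carries the pyridine ring, and C4 carries a hydrogen. Two bonds must form, C2-C4 and N1-C7. The product ring has five atoms: N1, N3, C2, C4 and C7. That is the frame, and I am sure of it.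

Now I follow the forecaster end by end. The forecaster expected the two new bonds to form out of step. It reasoned that C2 would have the larger frontier-orbital coefficient and that the chlorine would lower the orbitals of the dipole. C2 should therefore make first contact. The forecaster reasoned that the phenyl ring would delocalize the charge on N1 and leave that end less eager to bond. The pyridine ring should polarize the alkyne, and that polarization should make C4 the better partner for C2. The forecaster expected a clearly shorter C2-C4 distance at the transition state and a lagging N1-C7 distance. The forecaster concluded that both bonds would still be long at the saddle point and that the transition state would be early.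

One question remains on the forecaster's side: the height. The forecaster reasoned that a nitrile imine would be a reactive dipole and that a terminal alkyne would offer easy access. The forecaster inferred a figure for the barrier from those two points.

I turn to the calculation now. I begin with the separate partners and their orbitals. Partner A has the HOMO of partner A at -6.1 eV at B3LYP-D3(BJ)/def2-SVP and the LUMO of partner A at -2.4 eV at B3LYP-D3(BJ)/def2-SVP. Partner B has the HOMO of partner B at -7.2 eV at B3LYP-D3(BJ)/def2-SVP and the LUMO of partner B at -1.7 eV at B3LYP-D3(BJ)/def2-SVP. Which pairing of orbitals lies closer? The gap from the HOMO of partner B to the LUMO of partner A at B3LYP-D3(BJ)/def2-SVP, 4.7 eV, is larger than the gap from the HOMO of partner A to the LUMO of partner B at B3LYP-D3(BJ)/def2-SVP, 4.4 eV.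

Energies come next, and I fix the convention before I touch one: barriers are counted from the separated molecules; unless something else is named they are given in electronic energy, in the gas phase, at ωB97M-V/def2-TZVP//B3LYP-D3(BJ)/def2-SVP. I start with the whole step. The calculation puts it at a reaction energy in electronic energy between the separate, relaxed molecules of the two sides at ωB97M-V/def2-TZVP//B3LYP-D3(BJ)/def2-SVP in the gas phase that comes to -116.2 kcal/mol.

What does it cost to bend the partners into shape? Partner A needs 5.6 kcal/mol of electronic energy to distort partner A into its transition-state shape at B3LYP-D3(BJ)/def2-SVP in the gas phase. Partner B needs 2.8 kcal/mol of electronic energy to distort partner B into its transition-state shape at B3LYP-D3(BJ)/def2-SVP in the gas phase. Once bent, the two meet with an electronic interaction energy of -12.0 kcal/mol between the two distorted partners at the transition state at B3LYP-D3(BJ)/def2-SVP in the gas phase.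

Now the height itself. I take the complex as the start and get a barrier in electronic energy above the complex of the two partners at ωB97M-V/def2-TZVP//B3LYP-D3(BJ)/def2-SVP in the gas phase that comes to 8.8 kcal/mol. I take the separated molecules as the start and get a barrier in electronic energy above the separated molecules at ωB97M-V/def2-TZVP//B3LYP-D3(BJ)/def2-SVP in the gas phase that comes to 1.7 kcal/mol. The blind forecast of 12.0 kcal/mol for the barrier in electronic energy above the separated molecules at ωB97M-V/def2-TZVP//B3LYP-D3(BJ)/def2-SVP in the gas phase came out 10.3 kcal/mol too high.

Now the lengths. The closed ring gives me a yardstick, with a C2-C4 distance of 1.41 Å at the product end of the path. The saddle point has a C2-C4 distance of 2.32 Å at the transition state. The forecast of 2.20 Å for C2-C4 came out 0.12 Å too short, which counts as a hit.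

I do the same for the nitrogen end. The closed ring has an N1-C7 distance of 1.38 Å at the product end of the path. The optimised saddle point has an N1-C7 distance of 2.77 Å at the transition state. The forecast of 2.55 Å for N1-C7 came out 0.22 Å too short.

Distances alone leave me wanting a second measure. Charges are IAO charges and bond orders are Wiberg bond orders in the IAO basis, at B3LYP-D3(BJ)/def2-SVP. For the new bonds, the saddle point has a bond order of 0.21 for C2-C4 at the transition state and a bond order of 0.09 for N1-C7. Among the bonds already present, it has a bond order of 1.45 for N3-N1, a bond order of 2.01 for C2-N3 and a bond order of 2.62 for C4-C7.

Has charge passed between the partners? Partner A has given up 0.05 e of charge at the transition state, and partner B has taken up 0.05 e of charge at the transition state.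

I follow the path as a whole. Along the path the bonds change in one stage. Along the path N1-C7 lags behind C2-C4. C2-C4 stands at 15% of its change in bond order at the transition state. N1-C7 stands at 7% of its change in bond order. On average the two forming bonds stand at 11% of their change in bond order.

Last comes the place of the saddle point along the path: the blind forecast that the transition state would be early holds: the transition state is early.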